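Let us start with what is drawn on the board. The methyl member is `C[c:6]1[cH:8][c:2](O)[nH][cH:1]1`, the hydrogen member is `O[c:2]1[nH][cH:1][cH:6][cH:8]1`. Both are five-membered rings with one nitrogen, and in both the hydroxyl group sits on C2. C1 and C2 are the two carbons on either side of the nitrogen. The new bond is C2-C1, which forms across the ring, as `C[c:6]1[cH:8][c:2](O)[nH][cH:1]1>>C[C:6]1=[CH:8][C@@:2]2(O)N[C@@H:1]12` shows for the methyl member. The product then has a three-membered ring holding the nitrogen, joined along that new bond to a four-membered ring. The one group we change sits on C6. C6 is bonded to C1, so it stands next to one end of the new bond, and it is one end of the double bond that the product keeps.

What would one say from the structures alone? The forecaster reasoned that a methyl group on C6 would act in two opposing ways. It should lend the starting ring some stabilisation, and the forecaster thought that it would stabilise a localised double bond at C6 somewhat better. The forecaster pictured a transition state that would already feel this alkene-like surrounding at C6. It therefore expected the methyl member to have the lower barrier, and it expected the two effects to cancel in part, leaving only a slight gap.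

Before any energy goes on the board, our convention: the level is ωB97M-V/def2-TZVP//B3LYP-D3(BJ)/def2-SVP in the gas phase and the energies are given in electronic energy, unless something else is named; a barrier is counted from the minimum at the reactant end of the path. On the direction, the blind forecast that the methyl member would have the lower barrier holds: the barrier in electronic energy above the minimum at the reactant end of the path at ωB97M-V/def2-TZVP//B3LYP-D3(BJ)/def2-SVP in the gas phase for the hydrogen member, 96.6 kcal/mol, is higher than that for the methyl member, 92.9 kcal/mol. The blind forecast of 1.2 kcal/mol for the gap by which the methyl member would lie below the other, both barriers taken in electronic energy above the minimum at the reactant end of the path at ωB97M-V/def2-TZVP//B3LYP-D3(BJ)/def2-SVP in the gas phase, came out 2.5 kcal/mol too small. Written as one difference, the barrier in electronic energy above the minimum at the reactant end of the path at ωB97M-V/def2-TZVP//B3LYP-D3(BJ)/def2-SVP in the gas phase of the methyl member lies 3.7 kcal/mol below that of the hydrogen member.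

Now we look at each saddle point. The bond to ask about is the one that closes the small ring, and in the optimised structures C2-C1 at the transition state of the hydrogen member, 1.85 Å, and that bond at the transition state of the methyl member, 1.87 Å, are about the same. As to the place along the path, the transition state is central in both members.

Where does the step end? For the two products, the reaction energy in electronic energy between the minima at the two ends of the path at ωB97M-V/def2-TZVP//B3LYP-D3(BJ)/def2-SVP in the gas phase for the methyl member, 71.1 kcal/mol, is lower than that for the hydrogen member, 74.5 kcal/mol.

We close with the barriers at the level of the geometries themselves. The methyl member has a barrier for the methyl member of 96.5 kcal/mol in electronic energy above the minimum at the reactant end of the path at B3LYP-D3(BJ)/def2-SVP in the gas phase. The hydrogen member shows a barrier for the hydrogen member of 99.9 kcal/mol in electronic energy above the minimum at the reactant end of the path at B3LYP-D3(BJ)/def2-SVP in the gas phase.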